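`C[C@:4]1(N)[C@@H:8]([O-:1])C[NH+:6]=[C:5]1C`

Trust nothing here until a number stands behind it. Apart from O1, the atoms at which bonds change lie in a ring of five, and that ring is the reactant's own: C4, C8, a methylene carbon, N6 and C5, as drawn in `C[C@:4]1(N)[C@@H:8]([O-:1])C[NH+:6]=[C:5]1C`. C4 carries a methyl group and an amino group. C8 carries the negatively charged oxygen O1. N6 bears the formal positive charge and is drawn with a double bond to C5, which has a methyl group of its own.

What has to change to reach `C/[C:4](N)=[C:5](/C)[NH:6]C[CH:8]=[O:1]`? Reading the two drawings side by side, C4-C8 breaks, and the ring is thereby opened to a chain. C8-O1 rises to a double bond, giving an aldehyde group. C5-C4 rises to a double bond, and N6-C5 drops to a single bond. Both formal charges are gone in the product. One bond is cut and three change their order, and the product side is one molecule.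

The drawings say nothing on how stretched the breaking bond is at the saddle point. How long is it there? The calculation gives C4-C8 measuring 1.93 Å at the transition state. A length alone does not tell how much bonding is left, and for that a definition is needed: charges are IAO charges and bond orders are Wiberg bond orders in the IAO basis, at B3LYP-D3(BJ)/def2-SVP on the data set's geometries. On that footing the calculation gives a C4-C8 bond order of 0.49 at the transition state, and C4-C8 has made 32% of its change in bond order.

What of the three bonds that change order? For the carbonyl in the making the calculation gives a C8-O1 bond order of 1.53. Around the other side of the ring it gives a C5-C4 bond order of 1.20 and an N6-C5 bond order of 1.41.

Does charge pile up on the two carbons that part? The calculation finds 0.03 e on C4 and 0.18 e on C8.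

Which side does the saddle point look like? By the calculation's own classification, this is an early transition state.

Only now is it fair to ask for energies, and a convention comes before them: barriers are counted from the reactant as the data set optimised it on its own; unless something else is named they are given in electronic energy, in the gas phase, at B3LYP-D3/TZVP. Bond orders and charges are ours, at B3LYP-D3(BJ)/def2-SVP on the geometries of the RGD1 data set; the energies are that set's own, at B3LYP-D3/TZVP; the set assigned the saddle point to this reaction with a trained classifier, and it reports no path followed from it at a DFT level. The data set lists this step in the opposite direction: the side told here as the reactant is the one that it lists as the product, and the barrier told here is counted from the data set's own energies of the saddle point and of that side.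

How high is the climb? The calculation gives a 2.1 kcal/mol barrier in electronic energy at B3LYP-D3/TZVP in the gas phase (above the reactant as the data set optimised it on its own). How do the ring and the open chain compare? The calculation gives a reaction energy in electronic energy at B3LYP-D3/TZVP in the gas phase (between the molecules of the two sides, each as the data set optimised it on its own) that comes to -21.4 kcal/mol. And what does the way back cost, closing the chain to the ring again? For that the calculation gives a reverse barrier in electronic energy at B3LYP-D3/TZVP in the gas phase (above the product as the data set optimised it on its own) that comes to 23.5 kcal/mol.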